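`CCc1cccc([C:3]#[N+:1][S-:4])c1.C[CH:9]=[CH2:7]`

In the first molecule, C3 carries the aryl ring with its ethyl group and is triple-bonded to N1; N1 bears the formal positive charge and S4, bonded to N1, the formal negative charge. In propene, C9 carries the methyl group and C7 is the methylene end. The reaction as drawn is `CCc1cccc([C:3]#[N+:1][S-:4])c1.C[CH:9]=[CH2:7]>>CCc1cccc([C:3]2=[N:1][S:4][CH2:7][C@@H:9]2C)c1`. As drawn, from left to right, this step is a 1,3-dipolar cycloaddition of a nitrile sulfide to an alkene. C3-C9 and S4-C7 form as new bonds, and C9-C7 drops to a single bond. C3-N1 is drawn triple on the left and double on the right. The product holds a five-membered ring.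

The forecaster reasoned that the dipole was fragile and that its sulfur-nitrogen bond was weak. It reasoned that two new sigma bonds would replace two pi bonds, so the step should run downhill. The forecaster thought that the dipole had to bend on the way to the saddle point. It judged that the frontier orbital gap to an unactivated alkene should not be small. The soft sulfur end and the energy released should help lower the saddle, while the methyl group on C9 would add a small cost.

The question now is how high the saddle point stands. Unless something else is named, an energy here is an electronic energy at ωB97M-V/def2-TZVP on geometries from B3LYP-D3(BJ)/def2-SVP in the gas phase, and a barrier is counted from the separated molecules. For this step the calculation gives a 10.8 kcal/mol barrier in electronic energy above the separated molecules at ωB97M-V/def2-TZVP//B3LYP-D3(BJ)/def2-SVP in the gas phase. The blind forecast of 14.0 kcal/mol for the barrier in electronic energy above the separated molecules at ωB97M-V/def2-TZVP//B3LYP-D3(BJ)/def2-SVP in the gas phase came out 3.2 kcal/mol too high.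

A second starting point is the complex of the two partners. That zero gives a 16.4 kcal/mol barrier in electronic energy above the complex of the two partners at ωB97M-V/def2-TZVP//B3LYP-D3(BJ)/def2-SVP in the gas phase. Counted from the complex of the two partners the barrier in electronic energy at B3LYP-D3(BJ)/def2-SVP in the gas phase is 7.3 kcal/mol higher than counted from the separated molecules. One caution: in a basis of this size each partner borrows the other's basis functions once the two are close, which lowers the complex and the transition state by a few kcal/mol against the separated molecules (basis-set superposition).

The next thing to vary is the method applied to the same geometries. With the saddle point and the minima on both sides kept as optimised at B3LYP-D3(BJ)/def2-SVP, the barrier in electronic energy above the separated molecules in the gas phase comes to 6.4 kcal/mol at B3LYP-D3(BJ)/def2-SVP, 6.3 kcal/mol at B3LYP-D3(BJ)/6-31G(d), 8.8 kcal/mol at B3LYP-D3(BJ)/def2-TZVP, 11.0 kcal/mol at M06-2X/6-311+G(d,p) and 10.8 kcal/mol at ωB97M-V/def2-TZVP. Set against the geometry's own level, in electronic energy in the gas phase, the change from B3LYP-D3(BJ)/def2-SVP to B3LYP-D3(BJ)/6-31G(d)//B3LYP-D3(BJ)/def2-SVP moves the barrier, counted from the separated molecules, by 0.1 kcal/mol, which counts as about the same. In the same comparison, in electronic energy in the gas phase, the change from B3LYP-D3(BJ)/def2-SVP to B3LYP-D3(BJ)/def2-TZVP//B3LYP-D3(BJ)/def2-SVP raises the barrier, counted from the separated molecules, by 2.4 kcal/mol. The remaining shift is this: in electronic energy in the gas phase, the change from B3LYP-D3(BJ)/def2-SVP to M06-2X/6-311+G(d,p)//B3LYP-D3(BJ)/def2-SVP raises the barrier, counted from the separated molecules, by 4.6 kcal/mol.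

The last variation is the medium. Going from the gas phase to a conductor-like polarizable continuum model of toluene at B3LYP-D3(BJ)/def2-SVP, in electronic energy, raises the barrier, counted from the separated molecules, by 1.3 kcal/mol, and going from the gas phase to the SMD (solvation model based on density) continuum model of toluene at B3LYP-D3(BJ)/def2-SVP, in electronic energy, raises the barrier, counted from the separated molecules, by 2.2 kcal/mol. Going from the gas phase to a conductor-like polarizable continuum model of acetonitrile at B3LYP-D3(BJ)/def2-SVP, in electronic energy, raises the barrier, counted from the separated molecules, by 2.4 kcal/mol, and going from the gas phase to the SMD (solvation model based on density) continuum model of acetonitrile at B3LYP-D3(BJ)/def2-SVP, in electronic energy, raises the barrier, counted from the separated molecules, by 2.7 kcal/mol.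

What remains is where the step leads. The step has a -45.6 kcal/mol reaction energy in electronic energy between the minima at the two ends of the path at ωB97M-V/def2-TZVP//B3LYP-D3(BJ)/def2-SVP in the gas phase. Beside it stands a -36.0 kcal/mol reaction energy in electronic energy between the minima at the two ends of the path at B3LYP-D3(BJ)/def2-SVP in the gas phase. Last comes a -51.3 kcal/mol reaction energy in electronic energy between the separate, relaxed molecules of the two sides at ωB97M-V/def2-TZVP//B3LYP-D3(BJ)/def2-SVP in the gas phase. The blind forecast of -50.0 kcal/mol for the reaction energy in electronic energy between the separate, relaxed molecules of the two sides at ωB97M-V/def2-TZVP//B3LYP-D3(BJ)/def2-SVP in the gas phase came out 1.3 kcal/mol too high, which counts as a hit.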